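`CC(C)C[C:10](=[O:5])[CH:4]=[C:2]=[O:3].[CH:6]#[CH:8]>>CC(C)C[c:10]1[o:5][cH:6][cH:8][c:2](=[O:3])[cH:4]1`

`CC(=O)OC[C:10](=[O:5])[CH:4]=[C:2]=[O:3].[CH:6]#[CH:8]>>CC(=O)OC[c:10]1[o:5][cH:6][cH:8][c:2](=[O:3])[cH:4]1`

Read from left to right, both reactions drawn here are of one class: each is a [4+2] cycloaddition of an alpha-oxoketene with an alkyne to a 4H-pyran-4-one.

Both reactions share one reacting framework and one partner. In each, the alpha-oxoketene has a ketone carbon, C10, bearing the oxygen O5. C10 is bonded to the CH carbon C4, which is double-bonded to the ketene carbon C2, and C2 is double-bonded to O3. The partner is ethyne, with C6 and C8 joined by a triple bond. In both reactions O5-C6 forms and C2-C8 forms, and no bond between atoms is lost. As drawn, O5-C10 drops to a single bond, C10-C4 rises to a double bond, C4-C2 drops to a single bond, and C6-C8 drops to a double bond. The one changed group stands on C10, which forms no new bond and is bonded directly to O5, an atom that does. In the isobutyl member this group is a methylene carbon carrying an isopropyl group; in the acetoxymethyl member it is a methylene carbon carrying the oxygen of an acetate ester. Each product contains a six-membered ring. Its ring atoms run O5, C6, C8, C2, C4, C10, and O3 is the carbonyl oxygen on C2.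

A gap is called only where it is larger than 1.0 kcal/mol; the geometries come from B3LYP-D3(BJ)/def2-SVP for both levels; either member's barrier starts from the separated molecules; every barrier below is an electronic energy in the gas phase.

The isobutyl member comes to a barrier of 19.5 kcal/mol at B3LYP/def2-SVP, the acetoxymethyl member to one of 20.0 kcal/mol, a gap of 0.5 kcal/mol: too close to call.

At B3LYP-D3(BJ)/def2-SVP the barrier is 14.4 kcal/mol for the isobutyl member and 15.9 kcal/mol for the acetoxymethyl member, a gap of 1.5 kcal/mol with the isobutyl member as the lower.

The change from B3LYP/def2-SVP to B3LYP-D3(BJ)/def2-SVP moves the isobutyl member's barrier by -5.1 kcal/mol and the acetoxymethyl member's by -4.1 kcal/mol; the gap, the acetoxymethyl member's barrier less the isobutyl member's, goes from +0.5 kcal/mol to +1.5 kcal/mol: a move of 1.0 kcal/mol.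

Taking the counted pairs of the class together, 299 pairs of 216 reactions, the sizes of the moves have these medians: 5.7 kcal/mol for a barrier, 0.3 kcal/mol for a gap; for eight of ten gaps the move is 0.6 kcal/mol or less; where the gap is called at B3LYP/def2-SVP, in 177 pairs, the order holds at B3LYP-D3(BJ)/def2-SVP in 172, turns in none and is too close to call in 5; the count holds this pair too.

Turning to a further pair of the class, what the gap is at B3LYP/def2-SVP serves as the estimate at B3LYP-D3(BJ)/def2-SVP, and 0.6 kcal/mol is what eight of ten keep within; against a gap's 0.3 kcal/mol, a barrier's own median move is 5.7 kcal/mol: twice as much or more; none of these numbers says how accurate either level is.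

Worked on this pair: a move of 1.0 kcal/mol, beyond the 0.6 kcal/mol that eight of ten keep; at B3LYP/def2-SVP the two are too close to call; at B3LYP-D3(BJ)/def2-SVP the isobutyl member has the lower barrier.

How often such an estimate holds was counted on some computed cases of the class; for further cases it may hold less often.

Outside that comparison, on the same geometries, the more reliable ωB97M-V/def2-TZVP gives barriers of 22.1 kcal/mol for the isobutyl member and 22.5 kcal/mol for the acetoxymethyl member. By those values the two barriers are too close to rank.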